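The question: for the step `C[O:9][CH3:4].NO[CH:3]=[CH2:6]>>C[O:9][CH:3](ON)[CH2:6][CH3:4]`, how far apart do two kinds of calculation on one set of geometries place the barrier, does this step go with its class, and what allowance does a next step of the class need? The steps of one class all share one pattern of changing bonds between the same elements; in this step a carbon-carbon bond forms, a carbon-oxygen bond forms, a carbon-oxygen bond breaks and a carbon-carbon double bond becomes a single bond; the members are steps that start from two molecules, taken from a public data set and computed anew. The class takes in which changing bonds share an atom and leaves out all else in a structure; in size the members go up to 10 non-hydrogen atoms. The bonds to be made are C4-C6 and O9-C3, the bond to be broken is C4-O9, and C3-C6 drops to a single bond. One molecule, `C[O:9][CH3:4]`, is dimethyl ether: O9 bears the methyl carbon C4 and another, unlabelled methyl group. The other molecule, `NO[CH:3]=[CH2:6]`, is a vinyl compound with C3 and C6 as the two carbons of its double bond: C3 bears one hydrogen and an oxygen that carries an amino group, and C6 is a methylene end with two hydrogens. At the saddle point the reacting atoms C3, C6, C4 and O9 form a ring of four atoms. In the product `C[O:9][CH:3](ON)[CH2:6][CH3:4]`, C3 bears a methoxy group through O9, the aminooxy group, one hydrogen and C6, and C6 is a methylene carbon that carries the methyl group C4. Geometries from B3LYP-D3(BJ)/def2-SVP; on them electronic energies in the gas phase, barriers from the separated molecules. -2.7 kcal/mol: by so much this step's barrier moves from M06-2X/def2-TZVP, 83.8 kcal/mol, to ωB97M-V/def2-TZVP, 81.1 kcal/mol. For that change the class's median is -2.8 kcal/mol over 179 steps computed alike; eight of ten lie between -4.1 kcal/mol and -1.7 kcal/mol; this step lies inside that span. The barrier at ωB97M-V/def2-TZVP of a next step computed alike is estimated by its barrier at M06-2X/def2-TZVP with the class's median added, give or take 1.3 kcal/mol: the sum lay that near in eight of ten or more of the steps counted. With nothing added this step's barriers at M06-2X/def2-TZVP and at ωB97M-V/def2-TZVP lie 2.7 kcal/mol apart; once the median is added the distance is 0.1 kcal/mol (the sum: 81.0 kcal/mol): within the allowance. The 179 steps counted include this step.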